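Question: how does the computed barrier for the addition of `COC(=O)[CH:5]=[N+:4]=[N-:7]` to `[CH2:8]=[CH:1]COC` differ among the levels at which this one saddle point has been evaluated?

Answer. The bonds change within a ring of five reacting atoms at the saddle point: C5, N4 and N7 from the diazo ester, C1 and C8 from the alkene. The labelled equation is `COC(=O)[CH:5]=[N+:4]=[N-:7].COC[CH:1]=[CH2:8]>>COC[C@@H:1]1[C@@H:5](C(=O)OC)[N:4]=[N:7][CH2:8]1`. In the diazo ester `COC(=O)[CH:5]=[N+:4]=[N-:7]`, C5 carries the ester group and is joined to N4, which bears the formal positive charge; N7, at the end of the chain, bears the formal negative charge. In the allyl ether `COC[CH:1]=[CH2:8]`, C1 carries the methoxymethyl group and C8 is the methylene end. Two bonds form in the same step: C5-C1 forms between the two substituted carbons, and N7-C8 forms between the terminal nitrogen and the methylene end. C5-N4 drops to a single bond, and C1-C8 drops to a single bond. The product `COC[C@H]1CN=N[C@@H]1C(=O)OC` holds these same atoms in a heterocycle with both formal charges gone, and the two substituents stand on neighbouring ring carbons. At the saddle point, the ester carbonyl group is s-trans to the reacting C5-N4 double bond.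

The saddle point and the minima on both sides were optimised at B3LYP-D3(BJ)/def2-SVP in the gas phase; each further level is a single point on those structures. Two questions are open. What does the change of basis set do to the barrier? What does the change to the other functional do to it?

On conventions, energies are given in electronic energy at B3LYP-D3(BJ)/def2-SVP in the gas phase, unless something else is named, and a barrier is counted from the separated molecules.

The basis set is taken up at the start: in electronic energy in the gas phase, the change from B3LYP-D3(BJ)/def2-SVP to B3LYP-D3(BJ)/def2-TZVP//B3LYP-D3(BJ)/def2-SVP raises the barrier, counted from the separated molecules, by 4.2 kcal/mol. With the basis set of the geometry kept, in electronic energy in the gas phase, the change from B3LYP-D3(BJ)/def2-SVP to ωB97X-D/def2-SVP//B3LYP-D3(BJ)/def2-SVP raises the barrier, counted from the separated molecules, by 3.3 kcal/mol.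

How high, then, is the barrier at each of the three levels? In the same order of levels, the barrier in electronic energy above the separated molecules in the gas phase, always with the saddle point and the minima on both sides as optimised at B3LYP-D3(BJ)/def2-SVP, comes to 12.6 kcal/mol at B3LYP-D3(BJ)/def2-SVP, 16.8 kcal/mol at B3LYP-D3(BJ)/def2-TZVP and 15.9 kcal/mol at ωB97X-D/def2-SVP.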